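I start with the bonds: in `[CH:6]#[N+:5][O-:8].C1CC[C:4](=[S:3])C1>>C1CC[C:4]2(C1)[O:8][N:5]=[CH:6][S:3]2`, C6-S3 and O8-C4 have to form. As drawn, from left to right, this step is a 1,3-dipolar cycloaddition of a nitrile oxide to a thiocarbonyl group. Partner A is `[CH:6]#[N+:5][O-:8]`, which bears N5, C6 and O8, and partner B is `[S:3]=[C:4]1CCCC1`, which bears S3 and C4. Nothing is drawn as breaking outright. S3-C4 drops to a single bond, and C6-N5 goes from a triple to a double bond.

What sits on the reacting atoms? C6 bears one hydrogen and is otherwise joined only to N5. C4 is a member of the carbocycle, so it ends up as the spiro centre, with S3 and O8 both on it. That carbocycle is a five-membered ring, and the product gains a second five-membered ring.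

So I have my questions. How long are the two new contacts at the saddle point? How far has each bond come there? Where does that point lie between the two ends? Which partner gives electrons?

I go to the saddle point. The reacting atoms form a ring of five atoms there. The optimised structure has 2.40 Å for C6-S3 and 2.43 Å for O8-C4 at the transition state, with a single imaginary frequency of 337i cm-1.

Now the bonds themselves. By bond order is meant the Wiberg bond order in the IAO basis, by charge the IAO charge, at B3LYP-D3(BJ)/def2-SVP. The two forming bonds stand at a C6-S3 bond order of 0.31 at the transition state and an O8-C4 bond order of 0.20. Three existing bonds stand at a C6-N5 bond order of 2.19, an S3-C4 bond order of 1.60 and an N5-O8 bond order of 1.41. C6-S3 has made 28% of its change in bond order, and O8-C4 has made 21% of its change in bond order. On average the two forming bonds stand at 25% of their change in bond order. I can place the point now. The transition state is early, and along the path the bonds change in one stage.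

Next, the electrons. Which way do they go? I look at the frontier orbitals. The gap from the HOMO of partner A to the LUMO of partner B at B3LYP-D3(BJ)/def2-SVP, 5.6 eV, is smaller than the gap from the HOMO of partner B to the LUMO of partner A at B3LYP-D3(BJ)/def2-SVP, 6.1 eV. Then I count the charge on each partner. Partner B has given up 0.03 e of charge at the transition state, and partner A has taken up 0.03 e of charge at the transition state.

How high is the climb? The level is ωB97M-V/def2-TZVP//B3LYP-D3(BJ)/def2-SVP in the gas phase and the energies are given in electronic energy, unless something else is named; a barrier is counted from the complex of the two partners. The calculation gives an 11.5 kcal/mol barrier in electronic energy above the complex of the two partners at ωB97M-V/def2-TZVP//B3LYP-D3(BJ)/def2-SVP in the gas phase.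

And with a continuum around the molecules? Going from the gas phase to the SMD (solvation model based on density) continuum model of acetonitrile at B3LYP-D3(BJ)/def2-SVP, in electronic energy, raises the barrier, counted from the complex of the two partners, by 1.2 kcal/mol.

Where does the step end? The path closes with a reaction energy in electronic energy between the minima at the two ends of the path at ωB97M-V/def2-TZVP//B3LYP-D3(BJ)/def2-SVP in the gas phase that comes to -40.7 kcal/mol.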